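Look at the reaction as drawn, and at the groups on its reacting atoms: `CC[C:5](C)=[N+:8]=[N-:9].CCO[C:3]#[CH:2]>>CCO[C:3]1=[CH:2][N:9]=[N:8][C@:5]1(C)CC`. As drawn, from left to right, this step is a 1,3-dipolar cycloaddition of a diazo compound to an alkyne.

What do you see on the diazo compound, `CC[C:5](C)=[N+:8]=[N-:9]`? Its carbon, C5, carries a methyl group and an ethyl group, and a double bond joins it to N8. N8 bears a formal positive charge. It is joined to the terminal nitrogen, N9, which bears a formal negative charge. And the alkyne, `[CH:2]#[C:3]OCC`? Its triple bond joins C3 and C2. C3 carries the oxygen of an ethoxy group, and C2 carries a single hydrogen.

Which bonds have to change? Two bonds form. C5-C3 is a new bond between the substituted carbon of the diazo compound and the oxygen-bearing carbon of the alkyne. N9-C2 is a new bond between the terminal nitrogen and the hydrogen-bearing carbon of the alkyne. C5-N8 drops to a single bond, and C3-C2 drops to a double bond. Where do the reacting atoms stand at the saddle point? There C5, N8, N9, C2 and C3 form a ring of five atoms.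

What is new in the product, `CCO[C:3]1=[CH:2][N:9]=[N:8][C@:5]1(C)CC`? It holds a ring of five atoms, and the formal charges on N8 and N9 are gone. C5 now bears four single bonds, to the methyl group, the ethyl group, N8 and C3, and it is drawn as a stereocentre. C3 bears the ethoxy oxygen on a ring double bond, and C2 bears its hydrogen and N9.

Both barriers count from the separated molecules, at B3LYP-D3(BJ)/def2-SVP, with geometries and harmonic frequencies of that level, as ideal gases at 298.15 K and 1 atm each; in this class two molecules meet at the saddle point. A Gibbs free energy of activation adds to the electronic barrier the changes in zero-point energy, thermal enthalpy and, times minus the temperature, entropy. A correction of +13.9 kcal/mol leads from 7.2 kcal/mol in electronic energy to 21.1 kcal/mol in free energy. Two molecules become one unit at the saddle point, so free motion turns into vibration: the entropy term alone comes to +13.5 kcal/mol. Four in five of 227 counted reactions of the class show a correction from +11.6 kcal/mol to +14.4 kcal/mol, median +12.8 kcal/mol; here it lies inside that range. Adding 12.8 kcal/mol to the electronic barrier of each of these reactions gave the one in free energy to within 1.6 kcal/mol in at least four cases in five: the margin to keep. This reaction's own sum, 20.0 kcal/mol, misses the computed 21.1 kcal/mol by 1.1 kcal/mol: inside the margin.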